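`C[C:2]#[N+:4][C-:9](CC#N)[CH:1]=[CH2:8]`

Look at the groups on the reacting atoms: C2 carries a methyl group, C9 a cyanomethyl group, C1 one hydrogen and C8, the end of the vinyl group, two hydrogens. The reaction as drawn is `C[C:2]#[N+:4][C-:9](CC#N)[CH:1]=[CH2:8]>>C[C:2]1=[N:4][C:9](CC#N)=[CH:1][CH2:8]1`. The step drawn here, read from left to right, is a 1,5-electrocyclisation of a C-vinyl nitrile ylide.

What do you have on the left? Read along the reactant and you pass five reacting atoms in a row: C2, N4, C9, C1 and C8. C2 is joined to N4 by a triple bond, and N4 bears a formal positive charge. C9 bears a formal negative charge and is joined by single bonds to N4 on one side and to C1 on the other. C1 and C8 share the double bond of the vinyl group. Where are the ends of this row? They are C2 and C8, and in the reactant no bond joins them. Do the substituents take part? The cyano group sits at the end of its methylene link on C9, and neither it nor the methyl group on C2 is among the reacting atoms.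

Now, which bonds change? C2-C8 forms, and that is the one new bond between atoms that were apart. C2-N4 goes from the triple bond as drawn to a double bond. C1-C8 drops to a single bond, and C9-C1 rises to a double bond.

What is new on the right? A five-membered ring, closed by C2-C8, with no formal charges left; C8 is now a ring methylene, and C9 keeps its cyanomethyl group on the new ring.

Geometries from B3LYP-D3(BJ)/def2-SVP; on them electronic energies in the gas phase, barriers from the reactant at its lowest located minimum. This step's barrier reads 13.8 kcal/mol at B3LYP/def2-SVP and 13.1 kcal/mol at B3LYP-D3(BJ)/def2-SVP, a move by -0.7 kcal/mol. Of its class 66 steps are computed alike: for them that move has a median of -0.8 kcal/mol, and eight of ten lie between -1.5 kcal/mol and -0.2 kcal/mol: this step lies inside that span. Add the class's median to a barrier at B3LYP/def2-SVP: in eight of ten or more of these steps the sum lay within 0.7 kcal/mol of the barrier at B3LYP-D3(BJ)/def2-SVP; on a next step of the class allow for as much. On this step itself 13.8 kcal/mol with the median added gives 13.0 kcal/mol, 0.1 kcal/mol from the 13.1 kcal/mol at B3LYP-D3(BJ)/def2-SVP: within that allowance; with nothing added the two barriers lie 0.7 kcal/mol apart; this step is itself among the 66 steps counted.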